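`C[C@H:3]([C:4]#N)[CH2:6][O:1]O`

Notes on one step. Start with what sits where. C3 carries a methyl group, a hydrogen and, through C4, the cyano group; its neighbour C6 is a methylene end carrying the hydroperoxy group through O1. The step as drawn: `C[C@H:3]([C:4]#N)[CH2:6][O:1]O>>C[C@@H:3]([O:1]O)[CH2:6][C:4]#N`. On the right side the cyano group stands on C6 and the hydroperoxy group on C3, while the bond joining those two carbons stays. So C3-C4 breaks and C6-O1 breaks, while C6-C4 forms and C3-O1 forms: two bonds lost, two made. The reacting atoms form a ring of four atoms at the transition state.

The forecaster pictured a dyotropic exchange, two groups trading places over a single bridged arrangement. It reasoned that two sigma bonds would have to be half broken at once, so the swap should be costly. The forecaster reasoned that C6-O1 was the weaker of the two breaking bonds, so C6-O1 should lengthen ahead of C3-C4. It thought the two sides nearly mirror images in bonding, so the transition state should be central. It reasoned that both migrations were coupled through the same bridged geometry, so the path should run in one stage.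

What follows is electronic energy at B3LYP-D3(BJ)/def2-SVP in the gas phase wherever nothing else is named, with each barrier counted from the minimum at the reactant end of the path. In these notes, by bond order is meant the Wiberg bond order in the IAO basis, by charge the IAO charge. Look at C3-C4 and C6-O1: at 4% of the stretch of the path in which the bonds change the electronic energy at B3LYP-D3(BJ)/def2-SVP in the gas phase is 38.5 kcal/mol above the minimum at the reactant end of the path, with C6-C4 at 2.44 Å (bond order 0.02), C3-O1 at 2.26 Å (0.04), C3-C4 at 1.86 Å (0.85), C6-O1 at 1.45 Å (0.91).

Do the bonds change together or one after the other? Along the path C3-C4 changes before C6-C4. C3-C4 reaches half of its change at 32% of the stretch of the path in which the bonds change, and C6-C4 reaches half of its change at 58% of that stretch. On the sequence of the two breaking bonds, the blind forecast that C6-O1 would change before C3-C4 along the path has the numbers leaning against it: they put C3-C4 ahead, though not by enough on every measure for a firm call. The forecast that the path would run in one stage holds: along the path the bonds change in one stage.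

Where does the transition state lie? The transition state lies at 48% of the stretch of the path in which the bonds change. As for that position, the blind forecast that the transition state would be central holds: judged by how far the bond changes have come at the transition state, 51% on average (under 40% early, over 60% late), the transition state is central; the per cent of the stretch says where it lies on the way, which is another measure. And how do the two breaking bonds stand there? At the transition state, C3-C4 is further along than C6-O1.

How high is the climb? The calculation gives a barrier of 97.8 kcal/mol in electronic energy above the minimum at the reactant end of the path at ωB97M-V/def2-TZVP//B3LYP-D3(BJ)/def2-SVP in the gas phase. Beside it stands a barrier of 95.0 kcal/mol in electronic energy above the minimum at the reactant end of the path at B3LYP-D3(BJ)/def2-SVP in the gas phase. The blind forecast of 60.0 kcal/mol for the barrier in electronic energy above the minimum at the reactant end of the path at B3LYP-D3(BJ)/def2-SVP in the gas phase lies 35.0 kcal/mol under the calculated value.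

Then turn to C6-C4 and C3-O1: at 96% of the stretch of the path in which the bonds change the electronic energy at B3LYP-D3(BJ)/def2-SVP in the gas phase is 27.4 kcal/mol above the minimum at the reactant end of the path, with C6-C4 at 1.61 Å (bond order 0.98), C3-O1 at 1.71 Å (0.80), C3-C4 at 2.46 Å (0.01), C6-O1 at 2.24 Å (0.02). At 96% of that stretch the path is not yet at its end: the energy there lies 31.3 kcal/mol above the minimum at the product end of the path. The step has a reaction energy of -3.9 kcal/mol in electronic energy between the minima at the two ends of the path at B3LYP-D3(BJ)/def2-SVP in the gas phase.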